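`C[N+:8](C)([C@@H:1](c1ccccc1Cl)[CH:5]=[CH2:2])[O-:6]>>C[N:8](C)[O:6][CH2:2]/[CH:5]=[CH:1]\c1ccccc1Cl`

`CC(C)[C@@H:1]([CH:5]=[CH2:2])[N+:8](C)(C)[O-:6]>>CC(C)/[CH:1]=[CH:5]\[CH2:2][O:6][N:8](C)C`

Read from left to right, both reactions drawn here are of one class: each is a [2,3]-Meisenheimer rearrangement of an allylic amine oxide.

A single group separates the two structures: the 2-chlorophenyl member carries a 2-chlorophenyl ring on C1, and the isopropyl member carries an isopropyl group on that same atom. Each reactant is a tertiary amine oxide. N8 has a formal positive charge and bears two methyl groups, O6 with its formal negative charge, and C1. C1 is a stereocentre, bonded to N8, to one hydrogen, to the varied group and to C5 of a vinyl unit that ends in the methylene carbon C2. The bond changes are the same in both reactions. In one step, the new bond C2-O6 forms and C1-N8 breaks, while C2-C5 drops to a single bond and C5-C1 rises to a double bond. The varied group is therefore attached directly to a reacting atom, C1, which loses its bond to N8. Each product is an open-chain O-allyl hydroxylamine: N8, now neutral, keeps its two methyl groups and its bond to O6, and O6 is bonded to C2. The double bond between C5 and C1 is drawn Z and carries the varied group on C1.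

One set of geometries, from B3LYP-D3(BJ)/def2-SVP, serves both levels; gaps of 1.0 kcal/mol or less are left uncalled; the kind of energy and the medium stay the same throughout: electronic energy, in the gas phase; either member's barrier starts from the reactant at its lowest located minimum. At B3LYP/def2-SVP, the 2-chlorophenyl member has a barrier of 10.9 kcal/mol and the isopropyl member one of 15.0 kcal/mol, a gap of 4.1 kcal/mol with the 2-chlorophenyl member as the lower. At B3LYP-D3(BJ)/def2-SVP one finds a barrier of 10.2 kcal/mol for the 2-chlorophenyl member and of 15.0 kcal/mol for the isopropyl member: the two lie 4.8 kcal/mol apart, and the 2-chlorophenyl member has the lower barrier. Going from B3LYP/def2-SVP to B3LYP-D3(BJ)/def2-SVP, the barrier of the 2-chlorophenyl member moves by -0.7 kcal/mol, that of the isopropyl member by 0.0 kcal/mol; with its sign, as the isopropyl member's barrier less the 2-chlorophenyl member's, the gap reads +4.1 kcal/mol and then +4.8 kcal/mol: a move of 0.7 kcal/mol. With 196 pairs of 103 reactions of this class counted, barriers move by 0.6 kcal/mol in the median, gaps by 0.4 kcal/mol, each taken without its sign; in eight of ten pairs the gap moves by 0.7 kcal/mol at most; of the 123 pairs with a called gap at B3LYP/def2-SVP the order is the same at B3LYP-D3(BJ)/def2-SVP for 101, the other way round for none and too close to call for 22; this pair is one of those counted. When a further pair of the class is taken up, take the gap at B3LYP/def2-SVP as the estimate of the gap at B3LYP-D3(BJ)/def2-SVP, usually to within 0.7 kcal/mol; the barriers themselves move somewhat further: 0.6 kcal/mol in the median against 0.4 kcal/mol, less than twice as far; these numbers are on the change of level alone, not on how true either level is. Worked on this pair: a move of 0.7 kcal/mol, within the allowance of 0.7 kcal/mol; and the order stands: the lower barrier is the 2-chlorophenyl member's at B3LYP/def2-SVP and at B3LYP-D3(BJ)/def2-SVP.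

How often such an estimate holds was counted on some computed cases of the class; for further cases it may hold less often.

On the same geometries the more reliable ωB97M-V/def2-TZVP gives barriers of 25.3 kcal/mol for the isopropyl member and 20.1 kcal/mol for the 2-chlorophenyl member.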